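`COC(=O)[N-:9]/[N+:6](C)=[N:8]/C.CS[C:4]#[C:5]C`

In the dipole, the ester group sits on N9, which also bears the formal negative charge. N6 bears a methyl group and the formal positive charge, and N8 bears a methyl group. In the alkyne, a methylthio group sits on C4 and a methyl group on C5. The step as drawn is `COC(=O)[N-:9]/[N+:6](C)=[N:8]/C.CS[C:4]#[C:5]C>>COC(=O)[N:9]1[N:6](C)[N:8](C)[C:5](C)=[C:4]1SC`. The step drawn here, read from left to right, is a 1,3-dipolar cycloaddition of an azimine to an alkyne. Two bonds form, N8-C5 and N9-C4, and a ring of five atoms closes.

What should this step cost and release? From the structures the forecaster expected the dipole to give electrons into the empty orbital of the alkyne, which is probably mistaken, as the electron-rich alkyne is the likelier donor to this electron-poor dipole. On that premise, the forecaster reasoned that the ester group should temper the dipole's reactivity. It reasoned that the methylthio group would lower the acceptor orbital of the alkyne and match C4 to N9. The forecaster judged that the methyl groups and the internal alkyne would balance the reactive dipole in the barrier. The forecaster reasoned that two new carbon-nitrogen bonds would replace a nitrogen-nitrogen pi bond and a carbon-carbon pi bond, and that the step should be strongly downhill.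

How high is the climb? The level is ωB97M-V/def2-TZVP//B3LYP-D3(BJ)/def2-SVP in the gas phase and the energies are given in electronic energy, unless something else is named; a barrier is counted from the separated molecules. The calculation gives a 12.8 kcal/mol barrier in electronic energy above the separated molecules at ωB97M-V/def2-TZVP//B3LYP-D3(BJ)/def2-SVP in the gas phase. The blind forecast of 12.0 kcal/mol for the barrier in electronic energy above the separated molecules at ωB97M-V/def2-TZVP//B3LYP-D3(BJ)/def2-SVP in the gas phase lies 0.8 kcal/mol under the calculated value and counts as a hit.

What does the kind of energy do to that figure? With zero-point energy the saddle point stands at a 14.1 kcal/mol barrier in electronic energy with zero-point energy above the separated molecules at ωB97M-V/def2-TZVP//B3LYP-D3(BJ)/def2-SVP in the gas phase. Enthalpy brings a 13.4 kcal/mol barrier in enthalpy above the separated molecules at ωB97M-V/def2-TZVP//B3LYP-D3(BJ)/def2-SVP in the gas phase. The harmonic treatment of free energy brings a 28.5 kcal/mol barrier in free energy (harmonic, 1 atm) above the separated molecules at ωB97M-V/def2-TZVP//B3LYP-D3(BJ)/def2-SVP in the gas phase. With the standard state changed, the figure is a 26.7 kcal/mol barrier in free energy (harmonic, 1 M) above the separated molecules at ωB97M-V/def2-TZVP//B3LYP-D3(BJ)/def2-SVP in the gas phase.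

The treatment of low modes after Grimme gives each vibration an entropy between that of a harmonic oscillator and that of a free rotor, the softer the vibration the closer to the rotor, while zero-point energy and enthalpy stay harmonic. This treatment yields a 28.6 kcal/mol barrier in free energy (low modes after Grimme, 1 atm) above the separated molecules at ωB97M-V/def2-TZVP//B3LYP-D3(BJ)/def2-SVP in the gas phase. Its counterpart for the other standard state is a 26.7 kcal/mol barrier in free energy (low modes after Grimme, 1 M) above the separated molecules at ωB97M-V/def2-TZVP//B3LYP-D3(BJ)/def2-SVP in the gas phase.

What do other levels say on the same geometries? With the saddle point and the minima on both sides kept as optimised at B3LYP-D3(BJ)/def2-SVP, the barrier in electronic energy above the separated molecules in the gas phase comes to 5.6 kcal/mol at B3LYP-D3(BJ)/def2-SVP, 11.4 kcal/mol at B3LYP-D3(BJ)/def2-TZVP, 10.2 kcal/mol at M06-2X/6-311+G(d,p), 15.7 kcal/mol at ωB97X-D/def2-TZVP and 12.8 kcal/mol at ωB97M-V/def2-TZVP. Set against the geometry's own level, going from B3LYP-D3(BJ)/def2-SVP to B3LYP-D3(BJ)/def2-TZVP//B3LYP-D3(BJ)/def2-SVP, in electronic energy in the gas phase, raises the barrier, counted from the separated molecules, by 5.8 kcal/mol. For a second functional, going from B3LYP-D3(BJ)/def2-SVP to M06-2X/6-311+G(d,p)//B3LYP-D3(BJ)/def2-SVP, in electronic energy in the gas phase, raises the barrier, counted from the separated molecules, by 4.6 kcal/mol. For a third, going from B3LYP-D3(BJ)/def2-SVP to ωB97X-D/def2-TZVP//B3LYP-D3(BJ)/def2-SVP, in electronic energy in the gas phase, raises the barrier, counted from the separated molecules, by 10.1 kcal/mol.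

Continuum solvent comes last. For one solvent, going from the gas phase to a conductor-like polarizable continuum model of toluene at B3LYP-D3(BJ)/def2-SVP, in electronic energy, raises the barrier, counted from the separated molecules, by 2.6 kcal/mol, and going from the gas phase to the SMD (solvation model based on density) continuum model of toluene at B3LYP-D3(BJ)/def2-SVP, in electronic energy, raises the barrier, counted from the separated molecules, by 1.9 kcal/mol. For the second solvent, going from the gas phase to a conductor-like polarizable continuum model of acetonitrile at B3LYP-D3(BJ)/def2-SVP, in electronic energy, raises the barrier, counted from the separated molecules, by 4.6 kcal/mol, and going from the gas phase to the SMD (solvation model based on density) continuum model of acetonitrile at B3LYP-D3(BJ)/def2-SVP, in electronic energy, raises the barrier, counted from the separated molecules, by 4.1 kcal/mol.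

Where does the step lead? The path has a -47.3 kcal/mol reaction energy in electronic energy between the minima at the two ends of the path at B3LYP-D3(BJ)/def2-SVP in the gas phase. It also has a -48.2 kcal/mol reaction energy in electronic energy between the minima at the two ends of the path at ωB97M-V/def2-TZVP//B3LYP-D3(BJ)/def2-SVP in the gas phase. The two sides show a -61.8 kcal/mol reaction energy in electronic energy between the separate, relaxed molecules of the two sides at ωB97M-V/def2-TZVP//B3LYP-D3(BJ)/def2-SVP in the gas phase. The blind forecast of -50.0 kcal/mol for the reaction energy in electronic energy between the separate, relaxed molecules of the two sides at ωB97M-V/def2-TZVP//B3LYP-D3(BJ)/def2-SVP in the gas phase lies 11.8 kcal/mol over the calculated value.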